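`CC[c:9]1o[cH:2][cH:4][cH:3]1.N#C[C:7]#[C:6]C#N`

Are C9-C7 and C2-C6 the bonds that have to be made, and what has to be broken, in `CC[c:9]1o[cH:2][cH:4][cH:3]1.N#C[C:7]#[C:6]C#N>>CC[C@:9]12O[C@H:2]([CH:4]=[CH:3]1)[C:6](C#N)=[C:7]2C#N`? The step drawn here, read from left to right, is a Diels-Alder reaction with an alkyne as the dienophile.

What are the two molecules? The one on the left, `CC[c:9]1[cH:3][cH:4][cH:2]o1`, is an ethylfuran, a ring of one oxygen and four carbons. The oxygen is bonded to C9 and C2, and C3 and C4 complete the ring between them. C9 bears the ethyl group, while C2, C3 and C4 each bear one hydrogen. Written with localised double bonds, the diene runs through C9, C3, C4 and C2, with its double bonds at C9-C3 and C4-C2. The other molecule, `N#C[C:7]#[C:6]C#N`, is dicyanoacetylene: C7 and C6 are joined by a triple bond, and each bears one cyano group.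

Which new bonds join the two molecules? There are two. C9-C7 forms at the ring carbon that bears the ethyl group, and C2-C6 forms at the ring carbon that bears a hydrogen beside the oxygen.

What becomes of the bonds already there? None of them breaks. C9-C3 drops to a single bond, C4-C2 drops to a single bond, C3-C4 rises to a double bond, and C7-C6 drops to a double bond. At the saddle point the reacting atoms C9, C3, C4, C2, C6 and C7 form a ring of six atoms.

What is new in the product, `CC[C@@:9]12[CH:3]=[CH:4][C@@H:2](O1)[C:6](C#N)=[C:7]2C#N`? It has a six-membered carbon ring, spanned by the oxygen as a bridge between C9 and C2. C9 now bears the ethyl group, the oxygen, C3 and C7; C2 bears its hydrogen, the oxygen, C4 and C6.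

The geometries come from B3LYP-D3(BJ)/def2-SVP; the barriers, electronic energies in the gas phase, count from the separated molecules. From B3LYP-D3(BJ)/def2-SVP to ωB97M-V/def2-TZVP this step's barrier goes from 11.0 kcal/mol to 12.3 kcal/mol: by +1.3 kcal/mol. That move has a median of +5.5 kcal/mol in its class (78 steps computed alike) and runs from +3.9 kcal/mol to +7.8 kcal/mol in eight of ten: this step lies under the lower end of that span. For a next step of this class computed alike: add the class's median to the barrier at B3LYP-D3(BJ)/def2-SVP and allow for 2.3 kcal/mol: so near the sum came to the barrier at ωB97M-V/def2-TZVP in eight of ten or more of these steps. This step's own sum, 16.5 kcal/mol, misses its barrier at ωB97M-V/def2-TZVP by 4.2 kcal/mol: more than the allowance.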